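Which bonds have to be made and broken in `CC(=O)[N-:2]/[N+:6](C)=[N:1]/C.C1CC1[CH:3]=[CH2:5]>>CC(=O)[N:2]1[N:6](C)[N:1](C)[C@@H:3](C2CC2)[CH2:5]1`, between which labelled atoms, and where does this step stand in its class?

As drawn, from left to right, this step is a 1,3-dipolar cycloaddition of an azimine to an alkene.

N1-C3 and N2-C5 are the two new bonds. No bond of the drawing breaks: C3-C5 drops to a single bond, and N1-N6 drops to a single bond.

On the left stands `C/[N:1]=[N+:6](\C)[N-:2]C(C)=O`, an open chain of three nitrogen atoms. N2 at one end carries an acetyl group and the formal negative charge. N6 in the middle carries a methyl group and the formal positive charge. N1 at the other end carries a methyl group and is joined to N6 by a double bond. Its partner is the alkene `[CH2:5]=[CH:3]C1CC1`, in which C3 carries a cyclopropyl group and one hydrogen, and C5 is a methylene end.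

On the right stands `CC(=O)[N:2]1[CH2:5][C@H:3](C2CC2)[N:1](C)[N:6]1C`, a saturated ring of five atoms that runs N2, N6, N1, C3, C5 and back to N2. Its nitrogen atoms carry no formal charge. C3, now bonded to N1, is a stereocentre drawn with one configuration, and C5 is a methylene link to N2.

Reaction energies are differences between the separate, relaxed molecules of the two sides; electronic energies in the gas phase are used throughout; both levels are run on one set of geometries, from B3LYP-D3(BJ)/def2-SVP.

From B3LYP-D3(BJ)/def2-SVP to B3LYP-D3(BJ)/def2-TZVP this step's reaction energy goes from -48.2 kcal/mol to -38.4 kcal/mol: a shift of +9.8 kcal/mol.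

Over 232 counted steps of this class, the same change of level shifts the reaction energy by +10.0 kcal/mol in the median, by +8.5 kcal/mol to +11.5 kcal/mol in eight of ten; this step, one of those counted, lies inside that span.

With a further step of this class in hand, add 10.0 kcal/mol to the value at B3LYP-D3(BJ)/def2-SVP, and the result estimates that step's reaction energy at B3LYP-D3(BJ)/def2-TZVP, usually to within 1.5 kcal/mol (how far that span reaches from its median); the margin tells how well the one level can stand in for the other in this class, not how accurate either is.

Worked on this step, -48.2 kcal/mol plus 10.0 kcal/mol makes -38.2 kcal/mol; at B3LYP-D3(BJ)/def2-TZVP the calculation gives -38.4 kcal/mol, 0.2 kcal/mol away, inside the margin.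

How often such an estimate holds was counted on some computed cases of the class; for further cases it may hold less often.

On the same geometries the more reliable ωB97M-V/def2-TZVP gives this step a reaction energy of -49.9 kcal/mol.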